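Starting from `C\C=C/C=C\C(Cl)=C\[Si](C)(C)C`, which carbon takes a hydrogen from the methyl group, and how high is the barrier on each route?

Let us label the chain and begin with what the two routes have in common. In the labelled form, `C[Si](C)(C)/[CH:11]=[C:1](Cl)/[CH:5]=[CH:8]\[CH:4]=[CH:6]/[CH3:9]`, the trimethylsilyl group stands on C11, the chlorine stands on C1, and the chain runs on through C5, C8, C4 and C6 to the methyl carbon C9. That carbon holds the migrating hydrogen, H9. The three double bonds are C1-C11, C8-C5 and C6-C4. Both routes start from this one structure, and on both, H9-C9 breaks. On both, C9-C6 rises to a double bond, C6-C4 drops to a single bond, C4-C8 rises to a double bond and C8-C5 drops to a single bond. C9 ends up as a terminal methylene carbon.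

The fork lies in where H9 lands. Count along the chain from C9: C5 is the fifth atom and C11 the seventh, and that count gives each route its name. In the one-five hydrogen shift, drawn as `C[Si](C)(C)/C=C(Cl)/[CH:5]=[CH:8]\[CH:4]=[CH:6]/[CH3:9]>>C[Si](C)(C)/C=C(\Cl)[CH2:5]/[CH:8]=[CH:4]\[CH:6]=[CH2:9]`, H9-C5 forms. C5 then carries two hydrogens and stands between C1 and C8, while C11 keeps its double bond to C1. In the one-seven hydrogen shift, drawn as `C[Si](C)(C)/[CH:11]=[C:1](Cl)/[CH:5]=[CH:8]\[CH:4]=[CH:6]/[CH3:9]>>C[Si](C)(C)[CH2:11]/[C:1](Cl)=[CH:5]\[CH:8]=[CH:4]/[CH:6]=[CH2:9]`, H9-C11 forms, C5-C1 rises to a double bond and C1-C11 drops to a single bond. C11 then carries two hydrogens beside the silicon.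

One convention comes in here: charges are IAO charges and bond orders are Wiberg bond orders in the IAO basis, at B3LYP-D3(BJ)/def2-SVP. Two questions are now open. How far has each new bond come at the transition state, and how high does each barrier stand?

Take the new bonds in turn. On the first route, H9-C5 has made 47% of its change in bond order at the transition state of the one-five hydrogen shift to ZZ-triene path. On the second route, H9-C11 has made 49% of its change in bond order at the transition state of the one-seven hydrogen shift to EZ-triene path. Has the departing bond kept pace on each route? At the transition state of the one-five hydrogen shift to ZZ-triene path, H9-C9 and H9-C5 are about equally far along, and at the transition state of the one-seven hydrogen shift to EZ-triene path, H9-C9 and H9-C11 are about equally far along.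

Now for the energies: energies are given in electronic energy at ωB97M-V/def2-TZVP//B3LYP-D3(BJ)/def2-SVP in the gas phase, unless something else is named, and a barrier is counted from the reactant at its lowest located minimum. Setting the two routes side by side, going from the one-five hydrogen shift to ZZ-triene path to the one-seven hydrogen shift to EZ-triene path lowers the barrier in electronic energy above the reactant at its lowest located minimum at ωB97M-V/def2-TZVP//B3LYP-D3(BJ)/def2-SVP in the gas phase by 13.6 kcal/mol, from 39.1 kcal/mol to 25.5 kcal/mol. The one-seven hydrogen shift to EZ-triene path is favoured over the one-five hydrogen shift to ZZ-triene path, of the paths computed.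

What of the two products, the ZZ-triene and the EZ-triene? In the calculation, the reaction energy in electronic energy between the separate, relaxed molecules of the two sides at ωB97M-V/def2-TZVP//B3LYP-D3(BJ)/def2-SVP in the gas phase on the one-five hydrogen shift to ZZ-triene path, 2.0 kcal/mol, is higher than that on the one-seven hydrogen shift to EZ-triene path, -2.5 kcal/mol.

What sets the two transition states apart? Begin with the departing atoms: the two paths are about the same in the share of its change in bond order that H9-C9 has made, the charge on H9 and the charge on C9, all at the transition state. And where does each saddle point stand along its path? The transition state is central in both paths. What differs is the carbon receiving H9. On the one-five route the calculation places -0.22 e on C5 at the transition state of the one-five hydrogen shift to ZZ-triene path. On the one-seven route the optimised structure holds -0.48 e on C11 at the transition state of the one-seven hydrogen shift to EZ-triene path.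

How do the two barriers look at the level used for the geometries? In the calculation, the barrier in electronic energy above the reactant at its lowest located minimum at B3LYP-D3(BJ)/def2-SVP in the gas phase on the one-five hydrogen shift to ZZ-triene path, 36.7 kcal/mol, is higher than that on the one-seven hydrogen shift to EZ-triene path, 18.8 kcal/mol.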